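Let us look at the board before anything else. On the alkene `[CH2:7]=[C:5](C)CC#N`, C5 carries a methyl group and a cyanomethyl group, while C7 is a bare methylene end. The other partner, `[N-:2]=[N+:9]=[O:1]`, is a chain of three atoms with O1 at one end, N2 at the other and N9 in the middle. We write the whole step out: `[N-:2]=[N+:9]=[O:1].C[C:5](CC#N)=[CH2:7]>>C[C@@:5]1(CC#N)[O:1][N:9]=[N:2][CH2:7]1`.

The step drawn here, read from left to right, is a 1,3-dipolar cycloaddition of nitrous oxide to an alkene.

Reading the drawing, two bonds form, O1-C5 and N2-C7. C5-C7 drops to a single bond, and O1-N9 drops to a single bond as well. The product holds a ring of five atoms: C5, O1, N9, N2 and C7.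

What might one say from these structures alone, with no numbers on the board? The forecaster reasoned that nitrous oxide was a very poor dipole. It thought that its frontier orbitals were low in energy and poorly matched to a simple alkene. The cyanomethyl group should change little, the forecaster argued. The forecaster expected the quaternary carbon at C5 to cost something at the transition state. For the overall energy, the forecaster reasoned that trading two pi bonds for two sigma bonds should pay, but it thought that a ring with three heteroatoms would not be very stable.

Now we go to the saddle point, where the reacting atoms form a ring of five atoms. How high is the climb to that ring? What follows is electronic energy at ωB97M-V/def2-TZVP on geometries from B3LYP-D3(BJ)/def2-SVP in the gas phase, with each barrier counted from the separated molecules, wherever nothing else is named. The calculation places the saddle point at a barrier of 28.7 kcal/mol above the separated molecules, in electronic energy at ωB97M-V/def2-TZVP//B3LYP-D3(BJ)/def2-SVP in the gas phase. The blind forecast of 26.0 kcal/mol for the barrier in electronic energy above the separated molecules at ωB97M-V/def2-TZVP//B3LYP-D3(BJ)/def2-SVP in the gas phase proved 2.7 kcal/mol too low.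

That is one number for this saddle point, and we can now walk through the others. Zero-point energy comes next, and we write down a barrier of 29.6 kcal/mol above the separated molecules, in electronic energy with zero-point energy at ωB97M-V/def2-TZVP//B3LYP-D3(BJ)/def2-SVP in the gas phase. Enthalpy brings us to a barrier of 28.8 kcal/mol above the separated molecules, in enthalpy at ωB97M-V/def2-TZVP//B3LYP-D3(BJ)/def2-SVP in the gas phase.

Then comes the free energy. The free energy of activation is the free energy of the saddle point minus that of the starting molecules, the quantity that enters the rate constant in transition state theory. The harmonic treatment gives a barrier of 40.5 kcal/mol above the separated molecules, in free energy (harmonic, 1 atm) at ωB97M-V/def2-TZVP//B3LYP-D3(BJ)/def2-SVP in the gas phase. At B3LYP-D3(BJ)/def2-SVP in the gas phase, free energy (harmonic, 1 atm) in place of electronic energy raises the barrier, counted from the separated molecules, by 11.8 kcal/mol. Giving the low modes their own treatment, we arrive at a barrier of 40.8 kcal/mol above the separated molecules, in free energy (low modes after Grimme, 1 atm) at ωB97M-V/def2-TZVP//B3LYP-D3(BJ)/def2-SVP in the gas phase. A change of standard state brings a barrier of 38.6 kcal/mol above the separated molecules, in free energy (harmonic, 1 M) at ωB97M-V/def2-TZVP//B3LYP-D3(BJ)/def2-SVP in the gas phase. The same change with the treated low modes gives a barrier of 38.9 kcal/mol above the separated molecules, in free energy (low modes after Grimme, 1 M) at ωB97M-V/def2-TZVP//B3LYP-D3(BJ)/def2-SVP in the gas phase.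

Where does the step lead? We write down a -8.6 kcal/mol reaction energy between the minima at the two ends of the path, in electronic energy at ωB97M-V/def2-TZVP//B3LYP-D3(BJ)/def2-SVP in the gas phase. The geometry method gives a -2.9 kcal/mol reaction energy between the minima at the two ends of the path, in electronic energy at B3LYP-D3(BJ)/def2-SVP in the gas phase. The board also gets a -13.4 kcal/mol reaction energy between the separate, relaxed molecules of the two sides, in electronic energy at ωB97M-V/def2-TZVP//B3LYP-D3(BJ)/def2-SVP in the gas phase. The blind forecast of -18.0 kcal/mol for the reaction energy in electronic energy between the separate, relaxed molecules of the two sides at ωB97M-V/def2-TZVP//B3LYP-D3(BJ)/def2-SVP in the gas phase proved 4.6 kcal/mol too low.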